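Which bonds have to be made and broken in `O=[S:5]1(=O)[CH2:9][C:7](Br)=[CH:2][C@@H:3]1c1ccccc1>>O=[S:5]=O.Br[C:7](=[CH2:9])/[CH:2]=[CH:3]/c1ccccc1`?

The step drawn here, read from left to right, is a cheletropic loss of sulfur dioxide from a 3-sulfolene to a diene.

Take the bonds that go. C9-S5 breaks and C3-S5 breaks, and S5 ends with no bond to carbon. As drawn, no new bond joins two atoms that stand apart on the left side. The remaining changes lie along the four carbons C9, C7, C2 and C3. C9-C7 rises to a double bond. C2-C3 rises to a double bond. C7-C2, the double bond of the ring, drops to a single bond.

Now read the molecules on each side. The left side is one molecule, a five-membered ring of one sulfur and four carbons, with two oxygens on the sulfur. In that ring C9 is a methylene carbon and C3 bears one hydrogen. C7 carries a bromine atom, and C3 carries a phenyl group. C3 is also a stereocentre on the left side.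

The right side holds two molecules. One is sulfur dioxide, made up of S5 and its two oxygens. The other is the open-chain diene, whose end carbon C9 is a methylene carbon and whose other end carbon C3 bears the phenyl group. C3 is a stereocentre on the left side alone. The C2-C3 double bond is drawn trans, with C7 and the phenyl group on opposite sides of it.

Both reaction energies are differences between the separate, relaxed molecules of the two sides, product side less reactant side; throughout this class one molecule becomes two; geometries, harmonic frequencies and energies are all computed at B3LYP-D3(BJ)/def2-SVP in the gas phase; free energies are for ideal gases at 298.15 K, each species at 1 atm. For this step the calculation gives a reaction energy of 3.4 kcal/mol in electronic energy and of -13.0 kcal/mol in free energy: its correction is -16.4 kcal/mol. One molecule ends as two, so vibration has turned into free motion: the entropy term alone comes to -14.1 kcal/mol; beside the entropy term stands -2.3 kcal/mol of zero-point energy and thermal enthalpy. For the 8,144 computed steps of whatever class in which one molecule becomes two, the largest with 24 non-hydrogen atoms, the correction has a median of -15.1 kcal/mol, and four in five lie between -17.1 kcal/mol and -13.3 kcal/mol; where no class is known, take 15.1 kcal/mol off the electronic reaction energy and keep a margin of 2.0 kcal/mol. That margin comes from the steps counted, most of which lose a small molecule, and does not hold for every class: many steps that split a molecule take off about 18 kcal/mol. The 493 steps counted for this class have their median correction at -16.5 kcal/mol, and four in five of the corrections lie between -17.4 kcal/mol and -15.9 kcal/mol; the step told here stands inside that range. The class's rule gives a further step's reaction energy in free energy as its electronic reaction energy less 16.5 kcal/mol, give or take 0.9 kcal/mol, that range's farthest reach from its median; what the margin covers is the correction's spread, not the error of a reaction energy. For this step the coarser estimate is -11.7 kcal/mol, the computed value -13.0 kcal/mol: 1.3 kcal/mol away, inside the coarser rule's margin of 2.0 kcal/mol. Worked with the class's median, 3.4 kcal/mol less 16.5 kcal/mol comes to -13.1 kcal/mol, 0.1 kcal/mol from the computed -13.0 kcal/mol, inside the class's margin of 0.9 kcal/mol; of the two the class's rule lands nearer. On the same geometries the more reliable ωB97M-V/def2-TZVP gives this step an electronic reaction energy of +13.0 kcal/mol.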